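In `COC[C:8]1=[CH:4][C@@H:1](C)[S:6](=O)(=O)[CH2:9]1>>COC[C:8](/[CH:4]=[CH:1]\C)=[CH2:9].O=[S:6]=O`, the reacting atoms of the reactant are S6 and its two ring neighbours: S6 bears two oxygens, C1 is a stereocentre bearing a methyl group and one hydrogen, and C9 is a methylene carbon. The step drawn here, read from left to right, is a cheletropic loss of sulfur dioxide from a 3-sulfolene to a diene. The reactant is a five-membered ring of S6, C1, C4, C8 and C9, with a double bond between C4 and C8. C4, next to C1, carries one hydrogen; C8, next to C9, carries a methoxymethyl group. The bonds C1-S6 and C9-S6 break, and S6 leaves with its two oxygens as sulfur dioxide. C1-C4 rises to a double bond, C8-C9 rises to a double bond, and C4-C8 drops to a single bond. The open-chain diene `[CH2:9]=[C:8](/[CH:4]=[CH:1]\C)COC` has C9 as a terminal methylene, and its drawing places the methyl group and C8 on the same side of the C1-C4 double bond. A barrier is counted from the reactant at its lowest located minimum; the geometries are those optimised in the gas phase, and a solvent model enters by single-point energies on them; one level serves throughout, B3LYP-D3(BJ)/def2-SVP, and the energies are electronic. This step's barrier stands at 20.8 kcal/mol in the gas phase and at 21.9 kcal/mol in a conductor-like polarizable continuum model of toluene: a change of +1.1 kcal/mol. Taking the 494 counted steps of the class together, the same change of medium shifts the barrier by +0.7 kcal/mol in the median, and by +0.1 kcal/mol to +1.2 kcal/mol in eight of ten; this step belongs to those counted and lies within that span. With a further step of the class in view, add 0.7 kcal/mol to its barrier in the gas phase to estimate the one in the conductor-like model of toluene; that estimate has a margin of 0.6 kcal/mol (so far does the span reach from its median); such a margin leaves the continuum model's own error aside; more than half of the median shift is margin here (0.6 kcal/mol of 0.7 kcal/mol): the direction carries to a further step, the size much less so. Taking this step as the case, 20.8 kcal/mol plus 0.7 kcal/mol is 21.5 kcal/mol, and the calculation in the conductor-like model of toluene has 21.9 kcal/mol; the two lie 0.4 kcal/mol apart, inside the margin; had nothing been added, 1.1 kcal/mol would lie between the two. This step's gas-phase barrier is better taken from ωB97M-V/def2-TZVP, which on the same geometries gives 37.3 kcal/mol.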